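`C[C:8]#[N+:5][CH2-:9].COC[C:1]#[N:6]`

You are looking for two new bonds, C8-C1 and C9-N6, in the reaction as drawn: `C[C:8]#[N+:5][CH2-:9].COC[C:1]#[N:6]>>COC[C:1]1=[N:6][CH2:9][N:5]=[C:8]1C`. As drawn, from left to right, this step is a 1,3-dipolar cycloaddition of a nitrile ylide to a cyano group. What are the molecules on the left? The ylide, `C[C:8]#[N+:5][CH2-:9]`, has a formal positive charge on N5, a formal negative charge on C9, its methylene end, and a methyl group on C8. Its partner, `COC[C:1]#[N:6]`, is methoxyacetonitrile: C1 is the carbon of the cyano group and bears the methoxymethyl group, and N6 is the terminal nitrogen. And on the right? You find one neutral molecule, `COC[C:1]1=[N:6][CH2:9][N:5]=[C:8]1C`, with a five-membered ring of C1, N6, C9, N5 and C8. What is new there? C8-C1 forms between the carbon with the methyl group and the carbon with the methoxymethyl group, and C9-N6 closes the ring between the methylene end and the terminal nitrogen. What is gone? No bond breaks outright as drawn. C1-N6 is triple in the nitrile and double in the ring. The triple bond at C8 in the ylide is drawn double in the ring. The formal charges on N5 and C9 are gone as well. The two reaction energies told here are taken between the separate, relaxed molecules of the two sides, as the product side's energy less the reactant side's; energies, geometries and harmonic frequencies alike come from B3LYP-D3(BJ)/def2-SVP, gas phase; in this class two molecules become one; 298.15 K, every species an ideal gas at 1 atm. This step's reaction energy: -64.9 kcal/mol in electronic energy, -46.2 kcal/mol in free energy; the correction is +18.7 kcal/mol. The entropy term alone comes to +14.8 kcal/mol: the product is one molecule where two moved and turned freely, and that motion is now vibration; beside the entropy term stands +3.9 kcal/mol of zero-point energy and thermal enthalpy. Over 22,021 computed steps of every class in which two molecules become one (up to 28 non-hydrogen atoms), the corrections have their median at +18.1 kcal/mol; +16.1 kcal/mol to +19.7 kcal/mol holds four in five; a step of an unknown class can go by this: add 18.1 kcal/mol to its electronic reaction energy, give or take 2.0 kcal/mol. That margin comes from the classes counted, most of them cycloadditions, and does not hold for every class: many steps that join two molecules add only about 15 kcal/mol. Within the class, over 39 counted steps, the correction has its median at +18.8 kcal/mol; +18.3 kcal/mol to +19.8 kcal/mol holds four of five; this step's own correction lies inside that range. The finer rule puts the reaction energy in free energy of a further step of the class at its electronic reaction energy plus 18.8 kcal/mol, margin 1.0 kcal/mol, as far as that range reaches from the median; what the margin covers is the correction's spread, not the error of a reaction energy. The coarser rule, worked on this step, gives -46.8 kcal/mol where the calculation has -46.2 kcal/mol: 0.6 kcal/mol apart, inside the coarser rule's margin of 2.0 kcal/mol. With the class's median instead, -64.9 kcal/mol plus 18.8 kcal/mol makes -46.1 kcal/mol, 0.1 kcal/mol away from the computed -46.2 kcal/mol, inside the class's margin of 1.0 kcal/mol; on this step the class's rule is the closer of the two.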